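`CC(C)(C)O[C@H:6]1[CH:8]=[CH:4][CH2:5]1>>CC(C)(C)O/[CH:6]=[CH:8]/[CH:4]=[CH2:5]`

`NC(=O)[C@@H:6]1[CH:8]=[CH:4][CH2:5]1>>NC(=O)/[CH:6]=[CH:8]/[CH:4]=[CH2:5]`

Read from left to right, both reactions drawn here are of one class: each is an electrocyclic ring opening of a cyclobutene.

The tert-butoxy member and the carbamoyl member differ in one group, the substituent on C6: the tert-butoxy member carries a tert-butoxy group, bound through its oxygen, and the carbamoyl member a carbamoyl group, bound through its carbonyl carbon. Each reactant has a four-membered carbon ring of C6, C8, C4 and C5, with a double bond between C8 and C4 and a methylene group at C5. In both reactions the ring bond C6-C5 breaks. C6-C8 rises to a double bond, C4-C5 rises to a double bond, and C8-C4 drops to a single bond. The varied group stands directly on C6, an end of the bond that breaks. The products are open-chain dienes, with C5 as a methylene end and the group on C6 at the other end of the four-carbon chain.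

The geometries come from B3LYP-D3(BJ)/def2-SVP for both levels; a gap is called only where it is larger than 1.0 kcal/mol; every barrier below is an electronic energy in the gas phase; the two barriers have one kind of zero: the reactant at its lowest located minimum.

At B3LYP-D3(BJ)/def2-SVP one finds a barrier of 23.4 kcal/mol for the tert-butoxy member and of 31.7 kcal/mol for the carbamoyl member; the tert-butoxy member's is the lower by 8.3 kcal/mol.

At ωB97M-V/def2-TZVP the barrier is 26.5 kcal/mol for the tert-butoxy member and 34.9 kcal/mol for the carbamoyl member: the tert-butoxy member has the lower one, by 8.4 kcal/mol.

Going from B3LYP-D3(BJ)/def2-SVP to ωB97M-V/def2-TZVP, the barrier of the tert-butoxy member moves by +3.1 kcal/mol, that of the carbamoyl member by +3.2 kcal/mol; the gap, the carbamoyl member's barrier less the tert-butoxy member's, goes from +8.3 kcal/mol to +8.4 kcal/mol: a move of 0.1 kcal/mol.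

Across 177 counted pairs of 120 reactions in this class, 2.3 kcal/mol is the median size of a barrier's move and 0.3 kcal/mol that of a gap's; eight of ten gaps move by 1.1 kcal/mol or less; among the 110 pairs with a called gap at B3LYP-D3(BJ)/def2-SVP the order is the same at ωB97M-V/def2-TZVP for 99, the other way round for none and too close to call for 11; the count holds this pair too.

Where a further pair of the class comes in, the gap at B3LYP-D3(BJ)/def2-SVP carries over to ωB97M-V/def2-TZVP as it is, within 1.1 kcal/mol in eight cases of ten; a barrier by itself moves by 2.3 kcal/mol in the median, at least twice as far as a gap (0.3 kcal/mol); these numbers leave aside how near either level comes to the truth.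

Here the gap moves by 0.1 kcal/mol and so lies within the 1.1 kcal/mol that eight of ten keep; the order of the two holds, with the tert-butoxy member the lower at B3LYP-D3(BJ)/def2-SVP as at ωB97M-V/def2-TZVP.

How often such an estimate holds was counted on some computed cases of the class; for further cases it may hold less often.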